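`C1C[C:5](=[O+:8][O-:6])C1.CCCC[OH:9]`

Two ring methylene groups flank the carbon C5 and a butyl chain sits on the oxygen O9 in the step as drawn: `C1C[C:5](=[O+:8][O-:6])C1.CCCC[OH:9]>>CCCC[O:9][C:5]1([O:8][OH:6])CCC1`. As drawn, from left to right, this step is an addition of the O-H bond of a single water or alcohol molecule across a carbonyl oxide, computed in the gas phase. The left side holds two molecules. One of them, `[O-:6][O+:8]=[C:5]1CCC1`, is a carbonyl oxide built on a four-membered carbocycle. Its central oxygen O8 bears a formal positive charge and its terminal oxygen O6 a formal negative charge. The other, `CCCC[OH:9]`, is butanol, an unbranched chain that ends in its hydroxyl group. The right side holds one molecule, `CCCC[O:9][C:5]1([O:8][OH:6])CCC1`, drawn with no formal charges. On the product side, C5-O9 is a new bond that joins the alcohol oxygen to the ring carbon. O6-H9 is also a new bond, and it turns the terminal oxygen of the oxide into the oxygen of a hydroperoxy group. O9-H9 is gone: H9 passes from O9 to O6. C5-O8 drops to a single bond. In the oxide, C5 has three neighbours, the two ring carbons and O8, the last through a double bond as drawn. In the product, C5 has four neighbours, each through a single bond, and O9 is the added one. The geometries come from B3LYP-D3(BJ)/def2-SVP and stay the same at both levels; all energies are electronic energies in the gas phase; each reaction energy is taken between the separate, relaxed molecules of the two sides. At B3LYP/def2-SVP this step's reaction energy is -45.3 kcal/mol; at B3LYP-D3(BJ)/def2-SVP it is -51.5 kcal/mol: a shift of -6.2 kcal/mol. In this class, with 124 steps counted, the shift has its median at -4.9 kcal/mol; -6.9 kcal/mol to -2.9 kcal/mol holds eight of ten; among those counted, this step lies inside that span. For a further step of this class, take 4.9 kcal/mol off the value at B3LYP/def2-SVP, and the result estimates that step's reaction energy at B3LYP-D3(BJ)/def2-SVP, usually to within 2.0 kcal/mol, that span's farthest reach from its median; it is the shift's spread that the margin measures: how near either level comes to the true value is another matter. For this step the rule yields -45.3 kcal/mol less 4.9 kcal/mol, that is -50.2 kcal/mol, where B3LYP-D3(BJ)/def2-SVP gives -51.5 kcal/mol; the difference, 1.3 kcal/mol, is inside the margin; without the median shift the two values lie 6.2 kcal/mol apart.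

How often such an estimate holds was counted on some computed cases of the class; for further cases it may hold less often.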